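`[CH:1]#[N+:4][CH2-:5].N#CC[CH:6]=[CH2:9]>>N#CC[C@@H:6]1[CH2:5][N:4]=[CH:1][CH2:9]1`

`C[C:1]#[N+:4][CH2-:5].N#CC[CH:6]=[CH2:9]>>C[C:1]1=[N:4][CH2:5][C@H:6](CC#N)[CH2:9]1`

One class holds both reactions shown: taken from left to right as drawn, either one is a 1,3-dipolar cycloaddition of a nitrile ylide to an alkene.

The hydrogen member carries a hydrogen on C1 where the methyl member carries a methyl group. On the left-hand side of each reaction stand two molecules: the nitrile ylide, with C1 triply bonded to the positively charged N4 and N4 joined to the negatively charged methylene carbon C5, and the alkene, with a double bond C9-C6 and a cyanomethyl group on C6. On the right-hand side stands one molecule, an uncharged five-membered ring of C1, N4, C5, C6 and C9. The ring has two bonds that the left-hand side lacks: C1-C9 and C5-C6. C9-C6 drops to a single bond. The carbon-nitrogen triple bond is a double bond on the right-hand side. The changed group sits directly on C1 on both sides: on the left-hand side at the end of the triple bond, on the right-hand side on the ring carbon that holds the new bond C1-C9.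

Neither the kind of energy nor the level changes: each number is an electronic reaction energy at B3LYP-D3(BJ)/def2-SVP; a reaction energy is, for both members, the difference between the separate, relaxed molecules of the two sides, left-hand side subtracted from right-hand side; a difference of 1.0 kcal/mol or less is too close to call; above that, the lower reaction energy is the more negative or less positive one; the structures of reactants and products were optimised once, in the gas phase, and both media use them.

In the gas phase the hydrogen member shows a reaction energy of -71.3 kcal/mol, the methyl member one of -73.4 kcal/mol; the methyl member's reaction energy is the lower of the two, by 2.1 kcal/mol.

The hydrogen member's reaction energy in a conductor-like polarizable continuum model of acetonitrile amounts to -71.3 kcal/mol, the methyl member's to -73.6 kcal/mol; the methyl member's reaction energy is the lower of the two, by 2.3 kcal/mol.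

Subtracting the hydrogen member's reaction energy from the methyl member's gives the energy of a formal exchange: the methyl member's reaction forwards, the hydrogen member's backwards.

As the medium changes, the hydrogen member's reaction energy shifts by 0.0 kcal/mol, the methyl member's by -0.2 kcal/mol; the difference between the two changes by 0.2 kcal/mol, from -2.1 kcal/mol to -2.3 kcal/mol.

For this class the count runs over 328 pairs, which draw on 315 reactions: signs aside, the median is 0.5 kcal/mol for a reaction energy's shift and 0.4 kcal/mol for a difference's change, and 0.7 kcal/mol bounds the change in eight pairs out of ten; of 225 pairs with a lower member in the gas phase, that member is still the lower in the conductor-like model of acetonitrile in 216, the other one in none, and the call is too close in 9; this pair is one of the pairs counted for the class.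

For one more pair from the class, estimate the difference in the conductor-like model of acetonitrile by the one in the gas phase; eight times out of ten the two lie within 0.7 kcal/mol; the ranking is kept in 216 of 225 ranked pairs; one reaction energy alone shifts by 0.5 kcal/mol in the median, more than the 0.4 kcal/mol of a difference but short of double; what is measured is the change of medium, not the error of the continuum model.

Held against that rule, this pair's difference changes by 0.2 kcal/mol, within the rule's 0.7 kcal/mol; and the methyl member keeps the lower reaction energy from the gas phase to the conductor-like model of acetonitrile.

How often such an estimate holds was counted on some computed cases of the class; for further cases it may hold less often.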